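Look at the groups on the reacting atoms in `COC[C:2](COC)=[C:3]=O.CO[C:7]#[CH:5]>>COC[C:2]1(COC)[C:3](=O)[CH:5]=[C:7]1OC`. As drawn, from left to right, this step is a [2+2] cycloaddition of a ketene with an alkyne to a cyclobutenone. On the left stands the ketene. C2 carries two methoxymethyl groups, each joined to it through its methylene carbon, and each ether oxygen sits two bonds away from C2. C2 is double-bonded to C3, and C3 is double-bonded to an oxygen and carries nothing else. The alkyne has a triple bond between C5 and C7. C5 carries a hydrogen, and C7 carries a methoxy group, whose oxygen sits directly on that reacting atom. Two bonds form: C2-C7 joins the ketene carbon with the two side chains to the alkyne carbon with the methoxy group, and C3-C5 joins the carbonyl carbon to the alkyne carbon with the hydrogen. C2-C3 drops to a single bond, and the triple bond C5-C7 becomes a double bond. The product holds a new four-membered carbon ring. In that ring C2 now has four single bonds, C3 is a ketone carbon, and C5 and C7 are the two ends of the ring's double bond. Measured from the separated molecules, the two barriers share one level, B3LYP-D3(BJ)/def2-SVP, which also gave geometries and harmonic frequencies; each gas counts as ideal, 1 atm, 298.15 K; in this class two molecules meet at the saddle point. Three terms lead from the electronic barrier to the free energy of activation: zero-point energy, thermal enthalpy, and minus the temperature times the entropy, each as a change. This step has an electronic barrier of 12.1 kcal/mol; in free energy it stands at 25.9 kcal/mol: a correction of +13.8 kcal/mol. At the saddle point the two partners travel and tumble as one body; the free motion that is lost shows in the entropy term, +13.7 kcal/mol by itself. Counted over 102 of the class's steps, the correction has a median of +12.4 kcal/mol; the middle four fifths reach from +10.4 kcal/mol to +14.0 kcal/mol; the step told here lies inside that range. With 12.4 kcal/mol added, the electronic barrier met the barrier in free energy within 2.0 kcal/mol in at least four of five counted steps; the same serves for a further step of the class. This step's own sum, 24.5 kcal/mol, misses the computed 25.9 kcal/mol by 1.4 kcal/mol: inside the margin.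

How often such an estimate holds was counted on some computed cases of the class; for further cases it may hold less often.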